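Which bonds have to be made and broken, atom by atom, in `C[C:2]#[N+:5][N-:7]/[C:1](C)=[N:6]/Cc1ccccc1>>C[c:2]1[n:5][n:7][c:1](C)[n:6]1Cc1ccccc1`?

The step drawn here, read from left to right, is a ring closure of an N-imidoyl nitrile imine to a 4H-1,2,4-triazole.

C2-N6 is the new bond on the product side. On the left stands an open molecule whose five reacting atoms form a chain running C2, N5, N7, C1, N6. C2 carries a methyl group and is triply bonded to N5, which has a formal plus charge. N5 is joined to N7, which has a formal minus charge. N7 is singly bonded to C1, and C1 carries the second methyl group and is doubly bonded to N6. N6 carries the benzyl group through its methylene carbon. On the right stands a neutral five-membered ring, made of those same five atoms, with the new bond joining the two ends of the chain. No link between two atoms is gone; the change lies in how the double bonds are placed. Written with localised double bonds, the ring has C2-N5 as a double bond. N7-C1 rises to a double bond, and C1-N6 drops to a single bond. N6 now has three bonds to carbon: to C2, to C1 and to the methylene carbon. C2 is bonded to N5, N6 and its methyl group.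

Each reaction energy is taken between the reactant and the product, each at its lowest located minimum; both levels are run on one set of geometries, from B3LYP-D3(BJ)/def2-SVP; all energies are electronic energies in the gas phase.

At B3LYP-D3(BJ)/def2-SVP this step's reaction energy is -57.5 kcal/mol; at B3LYP-D3(BJ)/def2-TZVP it is -56.6 kcal/mol; that is a shift of +0.9 kcal/mol.

For this class (33 counted steps), the shift has its median at +1.2 kcal/mol; +1.0 kcal/mol to +2.2 kcal/mol holds eight of ten; this step, one of those counted, lies under that span.

Given a further step of the class, the estimate of the reaction energy at B3LYP-D3(BJ)/def2-TZVP is the value at B3LYP-D3(BJ)/def2-SVP plus 1.2 kcal/mol, usually to within 1.0 kcal/mol, as far as that span reaches from the median; such a margin covers the move from one level to the other and says nothing of the error left at the second.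

This step by the rule: -57.5 kcal/mol plus 1.2 kcal/mol comes to -56.3 kcal/mol; the calculation at B3LYP-D3(BJ)/def2-TZVP has -56.6 kcal/mol, a gap of 0.3 kcal/mol, inside the margin; since the margin is the span's longer side, a step beyond the end nearer the median can still lie inside it.

How often such an estimate holds was counted on some computed cases of the class; for further cases it may hold less often.

With the geometries unchanged, a better level, ωB97M-V/def2-TZVP, gives this step a reaction energy of -64.5 kcal/mol.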